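`F[C:4][F:7].CC[C:9]#[C:5]C(=O)C(F)(F)F`

Keep two labels in mind, C4-C9 and C4-C5, the two bonds you have to make, and read the reaction with them: `F[C:4][F:7].CC[C:9]#[C:5]C(=O)C(F)(F)F>>CC[C:9]1=[C:5](C(=O)C(F)(F)F)[C@:4]1(F)[F:7]`. The step drawn here, read from left to right, is an addition of a singlet carbene to an alkyne (a cyclopropene forms).

What are you looking at on the left? One molecule is difluorocarbene, `F[C:4][F:7]`: C4 carries two fluorine atoms, one of them F7, and has no other bond. The other is the alkyne `CC[C:9]#[C:5]C(=O)C(F)(F)F`, with its triple bond between C9 and C5. What hangs on those two carbons? C9 bears an ethyl group; C5 bears a ketone carbonyl, whose carbon in turn bears a trifluoromethyl group. And on the right? The product `CC[C:9]1=[C:5](C(=O)C(F)(F)F)[C:4]1(F)[F:7]` is one molecule, with a three-membered ring of C4, C5 and C9. Which bonds are new? C4-C9 and C4-C5, each drawn as a single bond. Which are gone? As drawn, no pair of atoms loses its bond outright; C9-C5, triple on the left, is drawn double on the right, inside the ring. C4 now has four bonds, two to fluorine and two to ring carbons.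

All energies are electronic energies in the gas phase; one set of geometries, optimised at B3LYP-D3(BJ)/def2-SVP, serves both levels; each reaction energy is taken between the separate, relaxed molecules of the two sides. The reaction energy of this step is -54.8 kcal/mol at B3LYP-D3(BJ)/def2-SVP, -47.0 kcal/mol at B3LYP-D3(BJ)/def2-TZVP, a shift of +7.8 kcal/mol. Among the 239 steps counted for this class, the median shift is +8.1 kcal/mol and eight of ten fall between +6.8 kcal/mol and +9.2 kcal/mol; this step is among those counted and lies inside that span. As to a further step of the class, add 8.1 kcal/mol to the value at B3LYP-D3(BJ)/def2-SVP, and the result estimates its reaction energy at B3LYP-D3(BJ)/def2-TZVP, allowing 1.3 kcal/mol, as far as that span reaches from the median; such a margin covers the move from one level to the other and says nothing of the error left at the second. For this step the rule yields -54.8 kcal/mol plus 8.1 kcal/mol, that is -46.7 kcal/mol; at B3LYP-D3(BJ)/def2-TZVP the calculation gives -47.0 kcal/mol, a gap of 0.3 kcal/mol, inside the margin.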